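`O=c1o[cH:5][cH:6][cH:3][cH:1]1.C[C:9](C1CC1)=[CH2:4]`

I need two new bonds here, C1-C9 and C5-C4, and the step is this: `O=c1o[cH:5][cH:6][cH:3][cH:1]1.C[C:9](C1CC1)=[CH2:4]>>C[C@:9]1(C2CC2)[C@@H:1]2C(=O)O[C@@H:5]([CH:6]=[CH:3]2)[CH2:4]1`. No bond breaks as drawn. I read the ring partner. `O=c1[cH:1][cH:3][cH:6][cH:5]o1` is a six-membered ring with one ring oxygen and a carbonyl group beside it. C1 is bonded to the carbonyl carbon. C5 is bonded to the ring oxygen. These two carbons are the ring atoms that take the new bonds, and C3 and C6 lie between them. Now the other partner. `[CH2:4]=[C:9](C)C1CC1` has a methylene end, C4, and C9 carries a methyl group and a cyclopropyl group. C9 goes to C1. C4 goes to C5. C1-C3 drops to a single bond. C6-C5 drops to a single bond. C9-C4 drops to a single bond. C3-C6 rises to a double bond. In the product, C1 and C5 are joined by three bridges of two atoms each: C3 and C6, C9 and C4, and the carbonyl carbon with the ring oxygen.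

The step drawn here, read from left to right, is a Diels-Alder reaction of a 2-pyrone with an alkene.

How high is the saddle point between these two ends? Which number do I mean when I say the barrier? How far does the kind of energy move it, and in which direction?

I fix my terms. Unless something else is named, an energy here is an electronic energy at ωB97M-V/def2-TZVP on geometries from B3LYP-D3(BJ)/def2-SVP in the gas phase, and a barrier is counted from the separated molecules.

I start with a barrier above the separated molecules, in electronic energy at ωB97M-V/def2-TZVP//B3LYP-D3(BJ)/def2-SVP in the gas phase that comes to 20.6 kcal/mol. One saddle point stands behind every number that comes now. I go through the kinds of energy one at a time.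

Zero-point energy is the vibrational energy that a molecule keeps even in its ground state. With that term included, I have a barrier above the separated molecules, in electronic energy with zero-point energy at ωB97M-V/def2-TZVP//B3LYP-D3(BJ)/def2-SVP in the gas phase that comes to 22.0 kcal/mol. Enthalpy is next, and I write down a barrier above the separated molecules, in enthalpy at ωB97M-V/def2-TZVP//B3LYP-D3(BJ)/def2-SVP in the gas phase that comes to 21.3 kcal/mol. Then I switch to free energy. I take the harmonic treatment and get a barrier above the separated molecules, in free energy (harmonic, 1 atm) at ωB97M-V/def2-TZVP//B3LYP-D3(BJ)/def2-SVP in the gas phase that comes to 35.9 kcal/mol. Now I turn to the low modes, and the calculation gives a barrier above the separated molecules, in free energy (low modes after Grimme, 1 atm) at ωB97M-V/def2-TZVP//B3LYP-D3(BJ)/def2-SVP in the gas phase that comes to 36.0 kcal/mol. The standard state is the remaining switch. For the harmonic treatment I note a barrier above the separated molecules, in free energy (harmonic, 1 M) at ωB97M-V/def2-TZVP//B3LYP-D3(BJ)/def2-SVP in the gas phase that comes to 34.0 kcal/mol. For the low modes I note a barrier above the separated molecules, in free energy (low modes after Grimme, 1 M) at ωB97M-V/def2-TZVP//B3LYP-D3(BJ)/def2-SVP in the gas phase that comes to 34.1 kcal/mol.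

Where does the step lead? The step has a reaction energy between the minima at the two ends of the path, in electronic energy at ωB97M-V/def2-TZVP//B3LYP-D3(BJ)/def2-SVP in the gas phase that comes to -22.9 kcal/mol. It also has a reaction energy between the minima at the two ends of the path, in electronic energy at B3LYP-D3(BJ)/def2-SVP in the gas phase that comes to -15.4 kcal/mol.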